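The bonds to be made and broken in this step can be read from the drawing `C[C:8](=[C:7](\N)O)/[C:1](N)=[CH:4]\C>>C[C:8]1=[C:1](N)[CH:4](C)[C:7]1(N)O`. C7-C4 forms, and it is the one new bond. No bond breaks outright: C7-C8 drops to a single bond, C1-C4 drops to a single bond, and C1-C8 rises to a double bond. C7 carries an amino group and a hydroxyl group, C8 a methyl group, C1 an amino group, and C4 a hydrogen and a methyl group. The product holds C1, C4, C7 and C8 in a four-membered ring, with its double bond between C1 and C8. At the saddle point the reacting atoms form a ring of four atoms.

That saddle point and the minima on both sides were optimised at B3LYP-D3(BJ)/def2-SVP in gas phase; B3LYP/def2-SVP and ωB97M-V/def2-TZVP enter as single points on those structures. Two questions are open. How high is the barrier to this ring closure at each of the three levels, and what reaction energy does each give? And how far does the barrier shift from one level to the next? What can be offered is a comparison on this one saddle point, with no verdict on which level is right.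

Unless something else is named, an energy here is an electronic energy at B3LYP-D3(BJ)/def2-SVP in the gas phase, and a barrier is counted from the minimum at the reactant end of the path. For this step the calculation gives a barrier of 40.7 kcal/mol in electronic energy above the minimum at the reactant end of the path at B3LYP-D3(BJ)/def2-SVP in the gas phase. Beside it stands a reaction energy of 13.3 kcal/mol in electronic energy between the minima at the two ends of the path at B3LYP-D3(BJ)/def2-SVP in the gas phase.

The next level is the same calculation with the dispersion term removed. Its single point comes to a barrier of 40.8 kcal/mol in electronic energy above the minimum at the reactant end of the path at B3LYP/def2-SVP//B3LYP-D3(BJ)/def2-SVP in the gas phase. For the step as a whole, that single point yields a reaction energy of 12.6 kcal/mol in electronic energy between the minima at the two ends of the path at B3LYP/def2-SVP//B3LYP-D3(BJ)/def2-SVP in the gas phase. As for the dispersion term itself, at B3LYP-D3(BJ)/def2-SVP, in electronic energy, the D3(BJ) dispersion term moves the barrier, counted from the minimum at the reactant end of the path, by 0.1 kcal/mol, which counts as about the same.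

The remaining level has another functional and another basis set. Its single point on the same structures arrives at a barrier of 42.4 kcal/mol in electronic energy above the minimum at the reactant end of the path at ωB97M-V/def2-TZVP//B3LYP-D3(BJ)/def2-SVP in the gas phase. For the two ends of the path it provides a reaction energy of 8.6 kcal/mol in electronic energy between the minima at the two ends of the path at ωB97M-V/def2-TZVP//B3LYP-D3(BJ)/def2-SVP in the gas phase. In electronic energy in the gas phase, the change from B3LYP-D3(BJ)/def2-SVP to ωB97M-V/def2-TZVP//B3LYP-D3(BJ)/def2-SVP raises the barrier, counted from the minimum at the reactant end of the path, by 1.7 kcal/mol.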